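The bonds at stake stand in `[OH+]=C([CH:4]=[CH2:9])/[C:8](F)=[CH:7]/Cl>>OC1=[C:8](F)[C@@H:7](Cl)[CH2:9][CH+:4]1`: C9-C7 is the new bond, C9-C4 drops to a single bond, and C8-C7 drops to a single bond. In the reactant, a central carbon carries the protonated oxygen and two arms. One arm is a vinyl group, with C4 joined to the central carbon and C9 as its methylene end. The other arm starts at C8, which bears fluorine, and ends at C7, which bears chlorine and one hydrogen. Read along the chain, the carbons run C9, C4, the central carbon, C8, C7. C9 and C7 are the two outer atoms of this chain, so joining them closes a ring.

The drawn product contains a five-membered ring. Its members are C4, C9, C7, C8 and the carbon that carries oxygen. That carbon now holds a hydroxyl group and a double bond to C8. C7 has become a stereocentre, bonded to C8, C9, chlorine and hydrogen. C9 is a methylene group in the ring, and the formal positive charge has moved from the oxygen to C4. No atom leaves: fluorine stays on C8, chlorine stays on C7, and reactant and product are isomers, each with one positive charge.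

As drawn, from left to right, this step is a Nazarov cyclisation. The path has a single stage. The structures leave the energies open. What follows is electronic energy at B3LYP-D3(BJ)/def2-SVP in the gas phase wherever nothing else is named, with each barrier counted from the minimum at the reactant end of the path. By bond order is meant the Wiberg bond order in the IAO basis, by charge the IAO charge.

The bond to look at along the path is C9-C7. At 1% of the stretch of the path in which the bonds change the electronic energy at B3LYP-D3(BJ)/def2-SVP in the gas phase is 7.5 kcal/mol above the minimum at the reactant end of the path, with C9-C7 at 2.69 Å (bond order 0.08).

Where does the transition state lie? The transition state lies at 50% of the stretch of the path in which the bonds change. How high is it? The climb comes out as a 16.8 kcal/mol barrier in electronic energy above the minimum at the reactant end of the path at B3LYP-D3(BJ)/def2-SVP in the gas phase, beside a 16.3 kcal/mol barrier in electronic energy above the minimum at the reactant end of the path at ωB97M-V/def2-TZVP//B3LYP-D3(BJ)/def2-SVP in the gas phase. How far has the bond change come at this saddle point? Judged by how far the bond change has come at the transition state, 40% (under 40% early, over 60% late), the transition state is central; the per cent of the stretch says where it lies on the way, which is another measure.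

At which point of the stretch is C9-C7 half changed? C9-C7 is half changed at 56% of the stretch of the path in which the bonds change. The same pair of atoms, C9 and C7, marks the next point. At 74% of the stretch of the path in which the bonds change the electronic energy at B3LYP-D3(BJ)/def2-SVP in the gas phase is 9.4 kcal/mol above the minimum at the reactant end of the path, with C9-C7 at 1.78 Å (bond order 0.78). At 74% of that stretch the path is not yet at its end: the energy there lies 13.2 kcal/mol above the minimum at the product end of the path. The calculation gives a reaction energy of -3.8 kcal/mol in electronic energy between the minima at the two ends of the path at B3LYP-D3(BJ)/def2-SVP in the gas phase.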